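In `CO/[C:5](=[N:3]\C)[N-:7][N+:9]#[C:2]C1OCCO1>>CO[c:5]1[n:3](C)[c:2](C2OCCO2)[n:9][n:7]1`, N3 carries a methyl group and is double-bonded to C5, and C5 also bears a methoxy group and the negatively charged N7. N7 is joined to the positively charged N9, and N9 is triple-bonded to C2. C2 bears a saturated five-membered ring with two oxygen atoms, attached through the carbon that lies between those two oxygens. The chain runs from N3 through C5, N7 and N9 to C2, and its two ends are the atoms that meet. As drawn, from left to right, this step is a ring closure of an N-imidoyl nitrile imine to a 4H-1,2,4-triazole. The bond drawn as new is C2-N3. The new ring in the product has five atoms, three of them nitrogen and two of them carbon. The product carries no formal charge, and its methyl group now stands on a ring nitrogen, flanked by the ring carbon with the methoxy group and the ring carbon with the oxygen-containing ring.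

How high is the saddle point on the way to this closure? How many different numbers can be quoted for that one saddle point, and which way does each choice move the value? Here the level is ωB97M-V/def2-TZVP//B3LYP-D3(BJ)/def2-SVP in the gas phase, energies are told in electronic energy and a barrier is measured from the reactant at its lowest located minimum, save where something else is named. On that footing the calculation gives a barrier of 5.4 kcal/mol above the reactant at its lowest located minimum, in electronic energy at ωB97M-V/def2-TZVP//B3LYP-D3(BJ)/def2-SVP in the gas phase. Zero-point energy is the opening term of the series, and the saddle point then stands at a barrier of 4.8 kcal/mol above the reactant at its lowest located minimum, in electronic energy with zero-point energy at ωB97M-V/def2-TZVP//B3LYP-D3(BJ)/def2-SVP in the gas phase. Going from electronic energy to electronic energy with zero-point energy at B3LYP-D3(BJ)/def2-SVP in the gas phase moves the barrier, counted from the reactant at its lowest located minimum, by 0.6 kcal/mol: the two values count as about the same. The enthalpy is the next kind of energy, and it places the saddle point at a barrier of 4.4 kcal/mol above the reactant at its lowest located minimum, in enthalpy at ωB97M-V/def2-TZVP//B3LYP-D3(BJ)/def2-SVP in the gas phase. Going from electronic energy to enthalpy at B3LYP-D3(BJ)/def2-SVP in the gas phase moves the barrier, counted from the reactant at its lowest located minimum, by 1.0 kcal/mol: the two values count as about the same. Free energy comes next, with a barrier of 5.6 kcal/mol above the reactant at its lowest located minimum, in free energy (harmonic, 1 atm) at ωB97M-V/def2-TZVP//B3LYP-D3(BJ)/def2-SVP in the gas phase. Going from electronic energy to free energy (harmonic, 1 atm) at B3LYP-D3(BJ)/def2-SVP in the gas phase moves the barrier, counted from the reactant at its lowest located minimum, by 0.2 kcal/mol: the two values count as about the same. The low modes are a separate choice inside the free energy, and their treatment yields a barrier of 5.4 kcal/mol above the reactant at its lowest located minimum, in free energy (low modes after Grimme, 1 atm) at ωB97M-V/def2-TZVP//B3LYP-D3(BJ)/def2-SVP in the gas phase. Going from electronic energy to free energy (low modes after Grimme, 1 atm) at B3LYP-D3(BJ)/def2-SVP in the gas phase moves the barrier, counted from the reactant at its lowest located minimum, by 0.0 kcal/mol: the two values count as about the same.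

The standard state of a free energy for dissolved species is the fixed concentration, counted per litre, to which every species is referred, in place of a fixed gas pressure. In that standard state, the harmonic treatment comes to a barrier of 5.6 kcal/mol above the reactant at its lowest located minimum, in free energy (harmonic, 1 M) at ωB97M-V/def2-TZVP//B3LYP-D3(BJ)/def2-SVP in the gas phase. The other treatment of the low modes comes to a barrier of 5.4 kcal/mol above the reactant at its lowest located minimum, in free energy (low modes after Grimme, 1 M) at ωB97M-V/def2-TZVP//B3LYP-D3(BJ)/def2-SVP in the gas phase.

Where does the step lead once the saddle point is passed? The closure has a -54.6 kcal/mol reaction energy between the minima at the two ends of the path, in electronic energy at B3LYP-D3(BJ)/def2-SVP in the gas phase. The closure shows a -62.2 kcal/mol reaction energy between the minima at the two ends of the path, in electronic energy at ωB97M-V/def2-TZVP//B3LYP-D3(BJ)/def2-SVP in the gas phase.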